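`[CH:7]#[N+:9][O-:2].COC[C:6](C(=O)OC)=[CH2:5]>>COC[C@@:6]1(C(=O)OC)[O:2][N:9]=[CH:7][CH2:5]1`

`Cl[C:7]#[N+:9][O-:2].COC[C:6](C(=O)OC)=[CH2:5]>>COC[C@@:6]1(C(=O)OC)[O:2][N:9]=[C:7](Cl)[CH2:5]1`

Each of the two reactions drawn here, read from left to right, is a 1,3-dipolar cycloaddition of a nitrile oxide to an alkene.

The alkene stays the same in both reactions: C5 is a terminal methylene carbon, double-bonded to C6, and C6 carries a methyl ester group and a methoxymethyl group. The other partner in each is a nitrile oxide, a chain of C7, N9 and O2, with C7 triple-bonded to N9, a formal plus charge on N9 and a formal minus charge on O2. In the hydrogen member and the chloro member alike, two bonds form: C7-C5 and O2-C6. No bond breaks as drawn. C7-N9 drops to a double bond, and C5-C6 drops to a single bond. The one change between the two members is the group on C7: a hydrogen atom in the hydrogen member, a chlorine atom in the chloro member. That group sits directly on a reacting atom, the one that gains the new bond to C5. The products are isoxazolines, five-membered rings running O2, N9, C7, C5, C6, with C7-N9 as the ring's double bond. C6 keeps its ester and methoxymethyl groups, and C7 keeps its hydrogen or chlorine.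

Each structure is the one optimised at B3LYP-D3(BJ)/def2-SVP, whatever the level of its energy; the two barriers have the same kind of zero: the separated molecules; the kind of energy and the medium stay the same throughout: electronic energy, in the gas phase; a gap is called only where it is larger than 1.0 kcal/mol.

The barriers at B3LYP/def2-SVP are 14.2 kcal/mol for the hydrogen member and 9.9 kcal/mol for the chloro member: the two lie 4.3 kcal/mol apart, and the chloro member has the lower barrier.

For the hydrogen member the barrier at B3LYP-D3(BJ)/def2-SVP is 7.3 kcal/mol, for the chloro member it is 2.2 kcal/mol; between the two lies a gap of 5.1 kcal/mol, the chloro member being the lower.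

Between B3LYP/def2-SVP and B3LYP-D3(BJ)/def2-SVP the two barriers move by -6.9 kcal/mol (the hydrogen member) and -7.7 kcal/mol (the chloro member); with its sign, as the chloro member's barrier less the hydrogen member's, the gap reads -4.3 kcal/mol and then -5.1 kcal/mol: a move of 0.8 kcal/mol.

Over 781 counted pairs, made of 884 reactions of this class, the median size of a barrier's move is 7.6 kcal/mol, that of a gap's move 0.5 kcal/mol; 1.2 kcal/mol or less is the move of eight gaps in ten; among the 420 pairs with a called gap at B3LYP/def2-SVP the order is the same at B3LYP-D3(BJ)/def2-SVP for 353, the other way round for 8 and too close to call for 59; this pair is one of those counted.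

Should a further pair of this class come up, carry the gap over from B3LYP/def2-SVP to B3LYP-D3(BJ)/def2-SVP unchanged and allow 1.2 kcal/mol, which covers eight cases of ten; against a gap's 0.5 kcal/mol, a barrier's own median move is 7.6 kcal/mol: twice as much or more; what is counted is what the change of level does to a pair's gap, not the error of either level.

Here the gap moves by 0.8 kcal/mol, which is within the allowance of 1.2 kcal/mol; the order of the two holds, with the chloro member the lower at B3LYP/def2-SVP as at B3LYP-D3(BJ)/def2-SVP.

How often such an estimate holds was counted on some computed cases of the class; for further cases it may hold less often.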